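What could the forecaster see? It had this step in front of it, `c12n(Cc3ccc(cc3)OC)ccc1c(c[c:3]([Cl:2])n2)-c1ccco1.c1cc[n-:1]c1>>C(n1c2c(cc1)c(-c1occc1)c[c:3](n2)-[n:1]1cccc1)c1ccc(OC)cc1.[Cl-:2]`, with the bonds that change, the level and the medium, and it had none of the calculation's numbers.

The step is an attack by an anion at an aromatic carbon that bears a halogen.

In the substrate C3 carries Cl2 and belongs to a six-membered ring, with a ring nitrogen as its neighbour. N1 is the negatively charged nitrogen of the five-membered pyrrolide. C3-N1 forms and C3-Cl2 breaks.

What should such a step cost? The forecaster reasoned that the ring nitrogen beside C3 could take up much of the incoming charge, and that the rest of the bicycle would offer little further activation. The forecaster judged the pyrrolide to be a delocalised, fairly soft and weak nitrogen nucleophile. Contacts with ring hydrogens should stabilise the partners before the attack, and that stabilisation should be partly given up as charge moves into the ring. Disturbing the pyridine ring should add further cost. The forecaster reasoned that these costs would fix the free energy barrier.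

How should the two bonds look at the saddle point? The forecaster pictured a near-adduct geometry there, with chloride beginning to leave. C3-N1 should be well formed but longer than a normal single bond. The carbon-chlorine bond should be stretched noticeably from its length in the substrate.

How high is the step in the calculation? Here counting starts at the two partners' complex, in gas-phase free energy (low modes treated after Grimme, 1 atm and 298 K). The energies and structures were taken from a neural network potential, OrbMol v2. Between reactants and products the calculation places a -33.3 kcal/mol reaction energy, from one end of the path to the other, the products staying together as one complex. The climb to the saddle point comes out as a barrier of 14.7 kcal/mol, and the blind guess of 19.0 kcal/mol for the barrier lay 4.3 kcal/mol too high. The barrier is counted from a single arrangement and conformer of the partners, and a lower one is not ruled out.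

What do the two bonds look like in the calculation? GFN2-xTB provided the Wiberg bond orders and the charges. In the product the new bond stands as C3-N1 at 1.41 Å at the product end. The saddle point shows C3-N1 at 1.94 Å in the transition state, and the guess of 1.80 Å for C3-N1 ended up 0.14 Å too short. The same picture carries a C3-N1 bond order of 0.43.

Then the bond to chlorine. The reactant shows C3-Cl2 of length 1.75 Å in the path's first minimum. The saddle point carries a C3-Cl2 bond order of 0.88 at the transition state and C3-Cl2 at 1.80 Å at the saddle. The guess of 2.12 Å for C3-Cl2 was 0.32 Å too long. The potential imitates ωB97M-V with def2-TZVPD. The energy of the saddle point was lowered by three tenths of a kcal/mol, a correction fitted to DFT on steps of this kind.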